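`FC(F)(F)[C:9]#[N+:2][O-:3].C[C:4](C)=[CH:5]Cl`

Read off the drawing, a trifluoromethyl group sits on the reacting carbon C9, two methyl groups sit on the reacting carbon C4, and a chlorine and a hydrogen sit on the reacting carbon C5: `FC(F)(F)[C:9]#[N+:2][O-:3].C[C:4](C)=[CH:5]Cl>>C[C:4]1(C)[C:9](C(F)(F)F)=[N:2][O:3][C@@H:5]1Cl`. As drawn, from left to right, this step is a 1,3-dipolar cycloaddition of a nitrile oxide to an alkene. In the nitrile oxide, C9 carries the trifluoromethyl group and a triple bond to N2. N2 is drawn with a formal positive charge and is bonded to O3, which is drawn with a formal negative charge. No hydrogen stands on C9, N2 or O3. The alkene has four carbons and one chlorine. C4 and C5 are joined by a double bond, and the two ends of that bond differ as drawn: C4 holds two methyl groups, while C5 holds a hydrogen and the chlorine. Two bonds form. C9-C4 is a new bond between the carbon of the nitrile oxide and the alkene carbon with the two methyl groups, and O3-C5 is a new bond between the oxygen and the alkene carbon with the chlorine. The drawing thus pairs C9 with C4 and O3 with C5. C4-C5 drops to a single bond. C9-N2 is drawn as a triple bond in the reactant and as a double bond in the product. The bonds to chlorine, to fluorine and to the methyl carbons are the same on both sides of the drawing. At the saddle point, the reacting atoms form a ring of five atoms. New in the product is a five-membered ring of C4, C5, O3, N2 and C9, and it carries no formal charges. C5 now bears O3, the hydrogen and the chlorine, and it is drawn with one defined configuration. Both barriers count from the separated molecules, at B3LYP-D3(BJ)/def2-SVP, with geometries and harmonic frequencies of that level, as ideal gases at 298.15 K and 1 atm each; in this class two molecules meet at the saddle point. Added here are the changes in zero-point energy and thermal enthalpy and the entropy term, which is minus the temperature times the change in entropy. A correction of +15.2 kcal/mol leads from 9.8 kcal/mol in electronic energy to 25.0 kcal/mol in free energy. Two molecules become one unit at the saddle point, so free motion turns into vibration: the entropy term alone comes to +14.9 kcal/mol. Over 1,460 counted reactions of the class: a median of +13.2 kcal/mol, +11.6 kcal/mol to +14.5 kcal/mol for four in five; here it lies over that range. A margin of 1.6 kcal/mol around the electronic barrier plus 13.2 kcal/mol took in at least four in five of these reactions: keep it for a further reaction. This reaction's own sum, 23.0 kcal/mol, misses the computed 25.0 kcal/mol by 2.0 kcal/mol: outside the margin.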